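Which bonds have to be made and broken in `C[C:9]#[C:1]C.C[B:4](Cl)[Cl:3]>>C/[C:9](=[C:1](\C)[Cl:3])[B:4](C)Cl`, and what do its two sides hold? As drawn, from left to right, this step is a haloboration of an alkyne, boron and the halogen adding to one side over four centres. The bonds to be made are C9-B4 and C1-Cl3, and the bond to be broken is B4-Cl3. The left side holds two molecules. One of them, `C[C:9]#[C:1]C`, is a symmetrical alkyne whose triple bond joins C9 and C1, with a methyl group on each of these carbons. The other, `C[B:4](Cl)[Cl:3]`, is methylboron dichloride, in which the boron atom B4 carries a methyl group and two chlorine atoms; Cl3 is the chlorine atom that is bonded to C1 on the product side. The right side holds one molecule, `C[B:4](Cl)/[C:9](C)=[C:1](/C)[Cl:3]`, an alkene with the boron substituent on C9 and the chlorine atom on C1. C9-C1 drops to a double bond. As drawn, B4 and Cl3 stand on the same side of that double bond, and the two methyl groups stand on the other side.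

For both reaction energies the reactant side's energy is taken off the product side's: a difference between the separate, relaxed molecules of the two sides; the geometries, the harmonic frequencies and the energies all come from one level, B3LYP-D3(BJ)/def2-SVP in the gas phase; the class is one in which two molecules become one; 298.15 K, every species an ideal gas at 1 atm. A correction of +14.6 kcal/mol leads from this step's reaction energy of -12.6 kcal/mol in electronic energy to 2.0 kcal/mol in free energy. Two molecules end as one, so free motion has turned into vibration: the entropy term alone comes to +12.7 kcal/mol; beside the entropy term stands +1.9 kcal/mol of zero-point energy and thermal enthalpy. Taking every class together, over 22,021 computed steps in which two molecules become one, none larger than 28 non-hydrogen atoms, +18.1 kcal/mol is the median correction, and from +16.1 kcal/mol to +19.7 kcal/mol lie four in five; without a class to go by, the estimate is the electronic reaction energy plus 18.1 kcal/mol, give or take 2.0 kcal/mol. The margin is too narrow for some kinds of joining, though, whose correction is only about 15 kcal/mol. For the 62 steps counted in this class alone the correction has a median of +13.7 kcal/mol and spans +12.6 kcal/mol to +14.6 kcal/mol in four cases of five; this step's own correction lies at the upper end of that range. The reaction energy in free energy of a further step of this class is estimated by its electronic reaction energy plus 13.7 kcal/mol, the margin being 1.1 kcal/mol, that range's farthest reach from its median; such a margin covers the correction alone and says nothing of how accurate either reaction energy is. This step by the coarser rule: 5.5 kcal/mol, against 2.0 kcal/mol from the calculation, a gap of 3.5 kcal/mol, outside that rule's margin of 2.0 kcal/mol. The class's rule, worked likewise: -12.6 kcal/mol plus 13.7 kcal/mol gives 1.1 kcal/mol, 0.9 kcal/mol from the computed 2.0 kcal/mol, inside the class's margin of 1.1 kcal/mol; on this step the class's rule is the closer of the two.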